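Study note to self, on one saddle point seen at three levels. Start with the drawn atoms. In `CC(=O)/[CH:2]=[N+:3](\C)[CH2-:1]`, C1 is a bare methylene end with the formal negative charge, N3 carries the formal positive charge and a methyl group, and C2 holds one hydrogen and an acetyl group. In `C[C:9](CO)=[CH2:5]`, C5 is a methylene end, and C9 holds a methyl group and a hydroxymethyl group. The whole step as drawn: `CC(=O)/[CH:2]=[N+:3](\C)[CH2-:1].C[C:9](CO)=[CH2:5]>>CC(=O)[C@@H:2]1[N:3](C)[CH2:1][C@:9](C)(CO)[CH2:5]1`.

As drawn, from left to right, this step is a 1,3-dipolar cycloaddition of an azomethine ylide to an alkene.

Two bonds form, C2-C5 and C1-C9, and C2-N3 and C5-C9 drop to single bonds. The two new bonds tie the ends of both molecules to each other, so a five-membered ring with one nitrogen closes. C9 ends up with four carbon neighbours, and C2 keeps its acetyl group.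

The saddle point has the exo shape, s-cis at the carbonyl group on C2. It and the minima on both sides were optimised at B3LYP-D3(BJ)/def2-SVP in the gas phase, and every other level below is a single point on those structures. So the open questions are plain ones. How high is this saddle point at the level of its own geometry? What changes when the starting point of the count changes? And how far apart do the numbers for this one saddle point lie from level to level?

Energies come in now. Unless the sentence names something else, read every energy as electronic energy at B3LYP-D3(BJ)/def2-SVP in the gas phase and every barrier as measured from the separated molecules. For the level of the geometry, the calculation gives a barrier of 1.8 kcal/mol in electronic energy above the separated molecules at B3LYP-D3(BJ)/def2-SVP in the gas phase. The second count for this saddle point is a barrier of 7.4 kcal/mol in electronic energy above the complex of the two partners at B3LYP-D3(BJ)/def2-SVP in the gas phase. Counted from the complex of the two partners the barrier in electronic energy at B3LYP-D3(BJ)/def2-SVP in the gas phase is 5.6 kcal/mol higher than counted from the separated molecules. One caution: in a basis of this size each partner borrows the other's basis functions once the two are close, which lowers the complex and the transition state by a few kcal/mol against the separated molecules (basis-set superposition).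

And the step from one end to the other? It comes out with a reaction energy of -58.1 kcal/mol in electronic energy between the separate, relaxed molecules of the two sides at B3LYP-D3(BJ)/def2-SVP in the gas phase.

Next comes B3LYP-D3(BJ)/6-31G(d), with the basis set changed and the structures kept. What does the saddle point cost there? This single point gives a barrier of 1.0 kcal/mol in electronic energy above the separated molecules at B3LYP-D3(BJ)/6-31G(d)//B3LYP-D3(BJ)/def2-SVP in the gas phase. Counted the other way, the entry is a barrier of 7.0 kcal/mol in electronic energy above the complex of the two partners at B3LYP-D3(BJ)/6-31G(d)//B3LYP-D3(BJ)/def2-SVP in the gas phase. For the whole step the entry is a reaction energy of -59.7 kcal/mol in electronic energy between the separate, relaxed molecules of the two sides at B3LYP-D3(BJ)/6-31G(d)//B3LYP-D3(BJ)/def2-SVP in the gas phase. Set against B3LYP-D3(BJ)/def2-SVP, B3LYP-D3(BJ)/6-31G(d)//B3LYP-D3(BJ)/def2-SVP moves the barrier, counted from the separated molecules, by 0.8 kcal/mol: the two values count as about the same; both barriers are in electronic energy in the gas phase.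

Then PBE0-D3(BJ)/def2-TZVP, again on the same structures, with a different functional and a different basis set. What stands there for the saddle point? The computed entry is a barrier of 3.3 kcal/mol in electronic energy above the separated molecules at PBE0-D3(BJ)/def2-TZVP//B3LYP-D3(BJ)/def2-SVP in the gas phase. The whole step comes to a reaction energy of -60.9 kcal/mol in electronic energy between the separate, relaxed molecules of the two sides at PBE0-D3(BJ)/def2-TZVP//B3LYP-D3(BJ)/def2-SVP in the gas phase. Set against B3LYP-D3(BJ)/def2-SVP, PBE0-D3(BJ)/def2-TZVP//B3LYP-D3(BJ)/def2-SVP raises the barrier, counted from the separated molecules, by 1.5 kcal/mol; both barriers are in electronic energy in the gas phase.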